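`CCC[C:6](c1c(C)[n+]([O-])c2ccccc2[n+]1[O-])=[O:3].[RuH2:5]<-1<-2(<-[C-]#[O+])<-[NH:1](CC[P]2(C(C)C)C(C)C)CC[P]1(C(C)C)C(C)C`

Hydrides sit next to the metal, H5 among them, and the amine nitrogen N1 of the pincer is bonded to Ru5 and carries its own hydrogen, H1. The complex appears here beside its partner, a quinoxaline dioxide with a butanoyl group on the ring, whose carbonyl carbon is C6 and whose carbonyl oxygen is O3: `CCC[C:6](c1c(C)[n+]([O-])c2ccccc2[n+]1[O-])=[O:3].[RuH2:5]<-1<-2(<-[C-]#[O+])<-[NH:1](CC[P]2(C(C)C)C(C)C)CC[P]1(C(C)C)C(C)C>>CCC[C@@H:6](c1c(C)[n+]([O-])c2ccccc2[n+]1[O-])[O-:3].[RuH+:5]<-1<-2(<-[P](C(C)C)(C(C)C)CC[NH:1]1CC[P]2(C(C)C)C(C)C)<-[C-]#[O+]`.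

The step is the shift of a hydride from a pincer complex of ruthenium to a carbonyl group, as far as the ion pair. In the starting complex Ru5 bears carbon monoxide and an amine pincer with two diisopropylphosphino arms. The source of the energies and coordinates is a neural network potential, OrbMol v2. By the drawing, C6-H5 forms, and Ru5-H5 breaks. The product drawn at the finish is an alkoxide at C6, and the metal fragment is a cation. Only this one step of the cycle was calculated.

The drawing leaves several matters open, and questions put them in order. Do the drawn molecules meet before the hydrogen moves? The two molecules form a single complex at the start. What becomes of the link between H5 and the metal once H5 reaches C6? It is not drawn, but at the end H5 is still held by Ru5 as well. Where does O3, with its negative charge, rest at the finish? The step ends at an ion pair, in which O3 is held by H1 on N1.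

Now for the shape at each point. No bond lengths are given for the start and the end, as too few were checked. The moving hydrogen comes first. C6-H5 is 1.72 Å at the top, while at the top Ru5-H5 measures 1.75 Å. The angle Ru5-H5-C6 is 145° at the top. The amine hydrogen H1, the partner of O3, comes next. At the top O3···H1 measures 1.91 Å, and at the top N1-H1 comes to 1.03 Å. The angle N1-H1-O3 measures 158° at the top. The carbonyl group and the pincer nitrogen complete the picture. O3-C6 comes to 1.24 Å at the top, and Ru5-N1 measures 2.18 Å at the top.

The energies follow. OrbMol v2 imitates ωB97M-V/def2-TZVPD, and a small network taught at that level on like steps corrected the electronic energies. Zero-point energy is not part of the electronic energies, and a hydrogen moves in this step. Energies are gas-phase electronic energy, measured from the starting form. The path crosses a saddle point 8.2 kcal/mol above the start. The barrier starts from one arrangement and conformer of the partners, and a lower one is not ruled out. The second minimum sits 3.7 kcal/mol below the first.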